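How high is the barrier for this step, and how far along the path does its transition state stand?

Let us begin with what the forecaster had in front of it. It saw the structures, the bonds that change, the level, the medium and what was asked, and it saw no number from the calculation. The step as drawn is `N#C[C:5]1=[C:6](c2ccccc2Cl)[C@H:8]2O[C@@H:7]1[CH:4]=[CH:9]2>>N#C[c:5]1[c:6](-c2ccccc2Cl)[cH:8]o[cH:7]1.[CH:9]#[CH:4]`. As drawn, from left to right, this step is a retro-Diels-Alder loss of an alkyne from a 7-oxanorbornadiene to a furan.

Read the reactant atom by atom. An oxygen bridge joins C7 and C8. C7 is also bonded to C4 and C5, and C8 is also bonded to C9 and C6. C5 carries the cyano group, C6 carries the chlorophenyl group, and C4 and C9 form the two-carbon bridge with its double bond. On the way to the products, C8-C9 and C7-C4 break. C4 and C9 leave as acetylene, while the oxygen, C7, C5, C6 and C8 stay behind as the five-membered furan ring. Written with localised bonds, C6-C5 drops to a single bond, C8-C6 and C5-C7 each rise to a double bond, and C4-C9 rises to a triple bond.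

Three things were open from there: the height of the barrier, the lengths of the breaking bonds at the saddle point, and the place of that saddle point along the path. The forecaster reasoned that two carbon-carbon bonds would have to stretch before the new furan ring paid back any energy. It thought that this cost would govern the barrier, and it guessed a definite figure for the height. The forecaster judged the two breaking bonds to be related by approximate symmetry, so it expected a small difference between their lengths. It reasoned that the cyano group on C5 would delocalise a little of the developing pi character at C7, so it expected C7-C4 to be slightly shorter than C8-C9. The forecaster judged the stretched bonds to stand at an intermediate point between a single bond and separated fragments, so it expected a central transition state.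

Now we can go through the calculation one question at a time, and energy comes up right away. Unless something else is named, an energy here is an electronic energy at PBE0-D3(BJ)/def2-SVP on geometries from B3LYP-D3(BJ)/def2-SVP in the gas phase, and a barrier is counted from the reactant at its lowest located minimum. The overall balance of the step is a 28.5 kcal/mol reaction energy in electronic energy between the separate, relaxed molecules of the two sides at PBE0-D3(BJ)/def2-SVP//B3LYP-D3(BJ)/def2-SVP in the gas phase.

What does a surrounding medium do to the climb? Going from the gas phase to the SMD (solvation model based on density) continuum model of acetonitrile at B3LYP-D3(BJ)/def2-SVP, in electronic energy, moves the barrier, counted from the reactant at its lowest located minimum, by 1.0 kcal/mol, which counts as about the same. Going from the gas phase to the SMD (solvation model based on density) continuum model of toluene at B3LYP-D3(BJ)/def2-SVP, in electronic energy, raises the barrier, counted from the reactant at its lowest located minimum, by 1.5 kcal/mol.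

And the height itself, across the levels tried? On the geometries optimised at B3LYP-D3(BJ)/def2-SVP, the saddle point's and those of the minima on both sides, the barrier in electronic energy above the reactant at its lowest located minimum in the gas phase comes to 39.9 kcal/mol at B3LYP-D3(BJ)/def2-SVP, 41.4 kcal/mol at B3LYP/6-31G(d), 40.6 kcal/mol at M06-2X/6-311+G(d,p), 44.3 kcal/mol at ωB97X-D/6-311+G(d,p) and 45.2 kcal/mol at PBE0-D3(BJ)/def2-SVP. The blind forecast of 37.0 kcal/mol for the barrier in electronic energy above the reactant at its lowest located minimum at PBE0-D3(BJ)/def2-SVP//B3LYP-D3(BJ)/def2-SVP in the gas phase was 8.2 kcal/mol too low.

Let us move on to the geometry and take the two breaking bonds one at a time. The optimised structures give C8-C9 at 1.55 Å at the reactant end of the path and C8-C9 at 2.19 Å at the transition state. The forecast of 2.18 Å for C8-C9 was 0.01 Å too short, which counts as a hit.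

For the other breaking bond, the same two points of the path give C7-C4 at 1.55 Å at the reactant end of the path and C7-C4 at 2.13 Å at the transition state. The forecast of 2.14 Å for C7-C4 was 0.01 Å too long, which counts as a hit.

What kind of motion crosses the saddle point? The calculation finds a single imaginary frequency of 561i cm-1. C8-C9 makes up 46% of the stretching of the two breaking bonds in the imaginary mode. C7-C4 makes up 54% of the stretching of the two breaking bonds in the imaginary mode. The path has a single stage.

That leaves the last question, how far the saddle point has come along the path, and for it we need bond orders. The bond orders are of Wiberg's kind, in the IAO basis and the charges are IAO charges, at B3LYP-D3(BJ)/def2-SVP. The two breaking bonds stand at a C8-C9 bond order of 0.37 at the transition state and a C7-C4 bond order of 0.40. Inside the ring that stays behind, the saddle point has a C8-C6 bond order of 1.29, a C5-C7 bond order of 1.24 and a C6-C5 bond order of 1.39. The departing pair of carbons is joined by a C4-C9 bond order of 2.49. Expressed as progress, C8-C9 has made 62% of its change in bond order. For the other breaking bond, C7-C4 has made 59% of its change in bond order. On average the two breaking bonds stand at 60% of their change in bond order. The blind forecast that the transition state would be central does not hold: the saddle point is late. On the same geometries the more reliable ωB97M-V/def2-TZVP gives this step a reaction energy of +19.4 kcal/mol.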